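Start with what is drawn, and look closely at the reaction: `CO[C:1](=[CH2:5])[O:4][CH2:6][C:2](c1ccc([N+](=O)[O-])cc1)=[CH2:9]>>CO[C:1]([CH2:5][CH2:9][C:2](c1ccc([N+](=O)[O-])cc1)=[CH2:6])=[O:4]`. What sits on the reacting atoms? C1 carries a methoxy group and is joined to O4 and to the methylene end C5. O4 is joined to C6, and C6 to C2. C2 bears a 4-nitrophenyl ring and is double-bonded to the methylene end C9. Now you can read off the bonds. C5-C9 forms and O4-C6 breaks. C1-O4 rises to a double bond, giving the ester group, and C6-C2 rises to a double bond. C5-C1 drops to a single bond, and so does C2-C9.

What is changed? In the partner, `[CH2:5]=[C:1](OC)[O:4][CH2:6][C:2](=[CH2:9])c1ccncc1`, a 4-pyridyl ring stands where the 4-nitrophenyl ring stood. The varied group sits on C2, and C2 is next to both C9 and C6.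

What would you expect from the structures alone? The forecaster pictured C2 as the central carbon of an allyl fragment, with the developing charge on its ends. It reasoned that a ring on that carbon should feel the transition state only weakly. The forecaster judged the fragment slightly cationic and expected the nitro group to disfavor it a little more than the pyridine nitrogen. The forecaster expected the two barriers to lie close together, with the 4-pyridyl member very slightly lower.

Unless the sentence names something else, read every energy as electronic energy at ωB97M-V/def2-TZVP on geometries from B3LYP-D3(BJ)/def2-SVP in the gas phase and every barrier as measured from the reactant at its lowest located minimum. On the order of the two members, the blind forecast that the two barriers would come out about the same does not hold: the barrier in electronic energy above the reactant at its lowest located minimum at ωB97M-V/def2-TZVP//B3LYP-D3(BJ)/def2-SVP in the gas phase for the 4-nitrophenyl member, 22.2 kcal/mol, is lower than that for the 4-pyridyl member, 23.9 kcal/mol. The blind forecast of 0.5 kcal/mol for the gap between the two barriers in electronic energy above the reactant at its lowest located minimum at ωB97M-V/def2-TZVP//B3LYP-D3(BJ)/def2-SVP in the gas phase came out 1.2 kcal/mol too small. Between the pair, the barrier in electronic energy above the reactant at its lowest located minimum at ωB97M-V/def2-TZVP//B3LYP-D3(BJ)/def2-SVP in the gas phase of the 4-nitrophenyl member lies 1.7 kcal/mol below that of the 4-pyridyl member.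

What do the two saddle points look like? In each member, the reacting atoms form a ring of six atoms in a chair. The varied ring stands on C2, and C2 is bonded to C9. The bond to ask about is C5-C9, then O4-C6 on the other side of C2. The bond orders are of Wiberg's kind, in the IAO basis, at B3LYP-D3(BJ)/def2-SVP. Taking distance and bond order for those two bonds, the two members are about the same in the C5-C9 distance, the O4-C6 distance, the share of its change in bond order that C5-C9 has made and the share of its change in bond order that O4-C6 has made, all at the transition state. And where on the path does the saddle point stand? The transition state is early in both members.

Where does the step end? The reaction energy in electronic energy between the reactant and the product, each at its lowest located minimum at ωB97M-V/def2-TZVP//B3LYP-D3(BJ)/def2-SVP in the gas phase for the 4-pyridyl member, -37.2 kcal/mol, and that for the 4-nitrophenyl member, -37.0 kcal/mol, are about the same.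

How does the pair look at the level used for the geometries? The barrier in electronic energy above the reactant at its lowest located minimum at B3LYP-D3(BJ)/def2-SVP in the gas phase for the 4-nitrophenyl member, 18.2 kcal/mol, is lower than that for the 4-pyridyl member, 20.5 kcal/mol.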